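The question is what number stands for the barrier of this step, and how that number moves when the method of calculation and the surrounding medium change.

In `Clc1cccc(C[C:8]#[CH:3])c1.C[B:6](C)[Cl:9]>>C[B:6](C)/[C:8](Cc1cccc(Cl)c1)=[CH:3]\[Cl:9]`, two bonds have to be made, C8-B6 and C3-Cl9, and one has to be broken, B6-Cl9. C3 is the terminal alkyne carbon and carries one hydrogen. C8 carries the methylene link to the chlorinated benzene ring. B6 holds two methyl groups and Cl9 on the left; on the right it holds the same two methyl groups and C8, while Cl9 sits on C3. C8-C3 is a triple bond on the left and stands as a double bond on the right. The chlorine on the benzene ring takes part in none of these changes. The step drawn here, read from left to right, is a haloboration of an alkyne, boron and the halogen adding to one side over four centres.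

Four things are open. How high is the saddle point between the two ends? How much does that figure depend on the method used for the energy, with the geometries kept? How far does a continuum medium move it? And where does the step lead?

What follows is electronic energy at ωB97M-V/def2-TZVP on geometries from B3LYP-D3(BJ)/def2-SVP in the gas phase, with each barrier counted from the separated molecules, wherever nothing else is named. The saddle point of this step has a 19.4 kcal/mol barrier at ωB97M-V/def2-TZVP//B3LYP-D3(BJ)/def2-SVP in the gas phase, in electronic energy, above the separated molecules.

That figure is one of several correct ones for the same saddle point. Now the structures stay fixed and the energy method changes. Set side by side, one set of structures, the saddle point and the minima on both sides as optimised at B3LYP-D3(BJ)/def2-SVP, gives a barrier in electronic energy above the separated molecules in the gas phase of 16.5 kcal/mol at B3LYP-D3(BJ)/def2-SVP, 21.8 kcal/mol at M06-2X/def2-TZVP, 13.4 kcal/mol at PBE0-D3(BJ)/def2-SVP, 15.8 kcal/mol at PBE0-D3(BJ)/def2-TZVP and 19.4 kcal/mol at ωB97M-V/def2-TZVP.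

The next comparisons keep one method as their yardstick, the one that made the geometries. In the first comparison, with B3LYP-D3(BJ)/def2-SVP as the reference, M06-2X/def2-TZVP//B3LYP-D3(BJ)/def2-SVP gives a barrier, counted from the separated molecules, that is 5.3 kcal/mol higher, in electronic energy in the gas phase. In the second, with B3LYP-D3(BJ)/def2-SVP as the reference, PBE0-D3(BJ)/def2-SVP//B3LYP-D3(BJ)/def2-SVP gives a barrier, counted from the separated molecules, that is 3.1 kcal/mol lower, in electronic energy in the gas phase. In the third, with B3LYP-D3(BJ)/def2-SVP as the reference, PBE0-D3(BJ)/def2-TZVP//B3LYP-D3(BJ)/def2-SVP moves the barrier, counted from the separated molecules, by no more than 0.7 kcal/mol, in electronic energy in the gas phase: the two values count as about the same.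

The medium comes last, with two solvents in two continuum models each. For the first solvent, the barrier, counted from the separated molecules, moves by 0.7 kcal/mol on the way from the gas phase into a conductor-like polarizable continuum model of acetonitrile, at B3LYP-D3(BJ)/def2-SVP, in electronic energy: the two values count as about the same. With its second model, the barrier, counted from the separated molecules, moves by 0.8 kcal/mol on the way from the gas phase into the SMD (solvation model based on density) continuum model of acetonitrile, at B3LYP-D3(BJ)/def2-SVP, in electronic energy: the two values count as about the same. Turning to the other solvent, the barrier, counted from the separated molecules, moves by 0.4 kcal/mol on the way from the gas phase into a conductor-like polarizable continuum model of toluene, at B3LYP-D3(BJ)/def2-SVP, in electronic energy: the two values count as about the same. With its second model, the barrier, counted from the separated molecules, moves by 0.2 kcal/mol on the way from the gas phase into the SMD (solvation model based on density) continuum model of toluene, at B3LYP-D3(BJ)/def2-SVP, in electronic energy: the two values count as about the same.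

What remains is the end of the path, with the boron on C8 and the chlorine on C3.

The step has a -8.3 kcal/mol reaction energy at B3LYP-D3(BJ)/def2-SVP in the gas phase, in electronic energy, between the minima at the two ends of the path.

The step has a -6.4 kcal/mol reaction energy at ωB97M-V/def2-TZVP//B3LYP-D3(BJ)/def2-SVP in the gas phase, in electronic energy, between the minima at the two ends of the path.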